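Here is the step: `C=[C:4](N)[N:1](C)[CH2:3][N:9](C)C>>C[N:1]=[CH2:3].C=[C:4](N)[N:9](C)C`. The forecaster thought of an amine transfer inside one molecule.

I read the atoms before going further. C3 is a methylene carbon between N1 and N9. N1 also bears a methyl group and C4. C4 bears a methylene end, an amino group and N1. N9 bears two methyl groups. Now the bookkeeping, and I commit to it. N9-C4 forms. N1-C4 breaks. C3-N9 breaks. C3-N1 rises to a double bond. The products are `[CH2:3]=[N:1]C` and `C=[C:4](N)[N:9](C)C`. The reacting atoms C3, N1, C4 and N9 make a ring of four atoms at the transition state.

The forecaster reasoned that C3-N9 would be weak because C3 sits between two nitrogens. It reasoned that the lone pair on N1 would push N9 out and build the double bond to C3. The forecaster judged that C4 would be a poor target for an incoming amine. It reasoned, probably mistakenly, that the amino group and N1 would make that carbon electron-rich; such donors enrich the methylene end of the alkene instead. The forecaster concluded that this mismatch and the four-membered arrangement would push the barrier up. The forecaster assumed that the step would be close to thermoneutral. It pictured one concerted exchange of the two nitrogen-carbon bonds at N9. One would then expect C3-N9 and N9-C4 to be stretched alike at the saddle point. The forecaster inferred that the transition state would be symmetric and would stand in the central region of the path.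

I set that aside and turn to the optimised structures. I begin at the reactant end. Here the calculation has N1-C4 at 1.40 Å at the reactant end of the path, with C3-N9 at 1.44 Å beside it.

Now I move to the saddle point and take the new bond. The incoming nitrogen meets C4 with N9-C4 at 1.65 Å at the transition state. The forecast of 2.05 Å for N9-C4 came out 0.40 Å too long. I go on to the bond that N9 must leave. The computed saddle point has C3-N9 at 1.55 Å. The forecast of 2.05 Å for C3-N9 came out 0.50 Å too long.

I still owe the bond from N1 to C4. C3-N9 at the transition state, 1.55 Å, is shorter than N1-C4, 1.90 Å. Set against the new bond, N1-C4 at the transition state, 1.90 Å, is longer than N9-C4, 1.65 Å. For reference, the product end of the path has N9-C4 at 1.40 Å at the product end of the path.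

Lengths are one measure. I want a second one. The charges are IAO charges and the bond orders are of Wiberg's kind, in the IAO basis. Across the ring I read a bond order of 0.71 for N9-C4 at the transition state and a bond order of 0.46 for N1-C4. The remaining pair is a bond order of 0.84 for C3-N9 and a bond order of 1.11 for C3-N1. The bond order of C3-N9 at the transition state, 0.84, is larger than that of N1-C4, 0.46.

How far has each bond come? N9-C4 stands at 65% of its change in bond order at the transition state, and N1-C4 stands at 59% of its change in bond order. C3-N9 stands at 17% of its change in bond order. Now the whole exchange: the three forming and breaking bonds have made 47% of their change in bond order on average. Where does that put the saddle point on the path? The blind forecast that the transition state would be central holds: this is a central transition state.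

Next I ask about the sequence. Along the path N9-C4 changes before C3-N9, and along the path N1-C4 changes before C3-N9. I note one further measure, a synchronicity of 0.68 at the transition state. The path runs in one stage.

I check the two nitrogens as well. N9 carries -0.24 e on N9 at the reactant end of the path, then -0.01 e on N9 at the transition state. N1 carries -0.22 e on N1 at the reactant end of the path, then -0.44 e on N1 at the transition state.

That leaves the energies, and I take them in turn. What follows is electronic energy at B3LYP-D3(BJ)/def2-SVP in the gas phase wherever nothing else is named, with each barrier counted from the minimum at the reactant end of the path. For the whole step I write down a reaction energy in electronic energy between the minima at the two ends of the path at B3LYP-D3(BJ)/def2-SVP in the gas phase that comes to 11.5 kcal/mol. At this level the step is more uphill than the forecaster's guess of close to thermoneutral. Now the climb itself. One reading is a barrier in electronic energy above the minimum at the reactant end of the path at ωB97M-V/def2-TZVP//B3LYP-D3(BJ)/def2-SVP in the gas phase that comes to 63.3 kcal/mol. A second reading is a barrier in electronic energy above the minimum at the reactant end of the path at M06-2X/def2-TZVP//B3LYP-D3(BJ)/def2-SVP in the gas phase that comes to 64.6 kcal/mol. My final reading is a barrier in electronic energy above the minimum at the reactant end of the path at B3LYP-D3(BJ)/def2-SVP in the gas phase that comes to 66.1 kcal/mol. The blind forecast of 38.0 kcal/mol for the barrier in electronic energy above the minimum at the reactant end of the path at B3LYP-D3(BJ)/def2-SVP in the gas phase came out 28.1 kcal/mol too low.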